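Let us start with what the forecaster can see, and what stays hidden. On the board stands the reaction, `CS/[CH:9]=[CH:1]/[CH2:4][O:7][CH:3]=[CH2:2]>>CS[C@@H:9]([CH2:2][CH:3]=[O:7])[CH:1]=[CH2:4]`, along with the list of bonds that change and the note that the reacting atoms close a ring of six in a boat shape. No energy, no distance and no bond order is on view. The reactant `[CH2:2]=[CH:3][O:7][CH2:4]/[CH:1]=[CH:9]/SC` is an open chain. Going round the reacting atoms we meet C2, C3, O7, C4, C1 and C9. C2-C9 forms. O7-C4 breaks. C9 carries the methylthio group, and in the product `[CH2:4]=[CH:1][C@H:9]([CH2:2][CH:3]=[O:7])SC` it is a stereocentre bonded to C2.

Now the reasoning from these drawings. The forecaster reasoned that the carbon-oxygen cleavage would run somewhat ahead of the carbon-carbon formation. It reasoned that sulfur on the bond-forming carbon could stabilise whatever character develops there, and that such a substituent should lengthen the forming bond. The breaking bond was expected to be moderately stretched, and the forming bond was expected to be still long. For the barrier, the forecaster assumed a typical value for the chair arrangement of such an ether. It reasoned that the boat should lie above this chair value. The forecaster judged that both bonds would stand roughly midway between their two ends, so it expected a central transition state.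

We turn to the optimised saddle point, and we begin with geometry. The carbon-carbon contact comes out as a C2-C9 distance of 2.47 Å at the transition state, against a C2-C9 distance of 1.53 Å at the product end of the path. On that contact, the blind forecast of 2.35 Å for C2-C9 at the transition state is 0.12 Å shorter than the calculated value and counts as a hit. The ether bond starts from an O7-C4 distance of 1.42 Å at the reactant end of the path, and the saddle point has an O7-C4 distance of 2.08 Å at the transition state. The forecast of 1.95 Å for O7-C4 is 0.13 Å shorter than the calculated value and counts as a hit.

Distances are one way of asking how far the bonds have come; bond orders are another. A word on terms: by bond order is meant the Wiberg bond order in the IAO basis, by charge the IAO charge, at B3LYP-D3(BJ)/def2-SVP. In the computed structure we find a C2-C9 bond order of 0.28 at the transition state and an O7-C4 bond order of 0.31. Counted as progress, C2-C9 has covered 28% of the way to its product bond order, while O7-C4 has covered 67% of the way to its product bond order. As for the sequence, along the path C2-C9 lags behind O7-C4, and the path runs in one stage. The four remaining ring bonds can be read the same way: the calculation shows a C3-O7 bond order of 1.45 at the transition state, a C4-C1 bond order of 1.50 and a C2-C3 bond order of 1.50. The bond next to sulfur has a C1-C9 bond order of 1.41. The charges on the two ends of the breaking bond are worth a glance. We go from O7 with a charge of -0.33 e at the reactant end of the path to O7 with a charge of -0.44 e at the transition state. Its partner goes from C4 with a charge of -0.04 e at the reactant end of the path to C4 with a charge of -0.14 e at the transition state. Averaging the pair of bonds, the two forming and breaking bonds have made 47% of their change in bond order on average. Where the saddle point lies along the path is then the question, and the blind forecast that the transition state would be central holds: the transition state is central.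

What remains is the energy, and here we need a convention: the level is ωB97M-V/def2-TZVP//B3LYP-D3(BJ)/def2-SVP in the gas phase and the energies are given in electronic energy, unless something else is named; a barrier is counted from the reactant at its lowest located minimum. For the whole step the computed result is a reaction energy in electronic energy between the separate, relaxed molecules of the two sides at ωB97M-V/def2-TZVP//B3LYP-D3(BJ)/def2-SVP in the gas phase that comes to -15.4 kcal/mol. A continuum of acetonitrile has been tried as well: going from the gas phase to the SMD (solvation model based on density) continuum model of acetonitrile at B3LYP-D3(BJ)/def2-SVP, in electronic energy, lowers the barrier, counted from the reactant at its lowest located minimum, by 1.6 kcal/mol. The functional used for the geometry itself yields a barrier of 30.8 kcal/mol in electronic energy above the reactant at its lowest located minimum at B3LYP-D3(BJ)/def2-SVP in the gas phase. The climb we actually asked about comes out as a barrier of 37.6 kcal/mol in electronic energy above the reactant at its lowest located minimum at ωB97M-V/def2-TZVP//B3LYP-D3(BJ)/def2-SVP in the gas phase. Against this number, the blind forecast of 34.0 kcal/mol for the barrier in electronic energy above the reactant at its lowest located minimum at ωB97M-V/def2-TZVP//B3LYP-D3(BJ)/def2-SVP in the gas phase lies 3.6 kcal/mol under the calculated value.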